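What can be read off the drawings before any number is asked for? The first member is `C[CH:9]([C:1](=O)CO)[CH:8]=[CH2:4]`, and its product is `C[CH:9]1[CH2:4][CH:8]1[C:1](=O)CO`. C1 is a carbonyl carbon bonded to C9 in the reactant. C9 also bears a methyl group and the vinyl unit made of C8 and C4. In the product C1 sits on C8, and C9, C4 and C8 make a three-membered ring. Three bonds must therefore differ between the two drawings: C8-C1 forms, C9-C4 forms, C9-C1 breaks. The reacting atoms make a ring of four atoms at the saddle point.

What is changed in the second member? In `C[CH:9]([C:1](=O)C(O)O)[CH:8]=[CH2:4]` the group on C1 is dihydroxymethyl where the other has hydroxymethyl. The varied carbon is bonded to C1, an atom that takes part in two of the changing bonds. The added hydroxyl group stands one atom beyond that.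

What would one expect from this alone? The forecaster pictured C1 bridging C9 and C8 in the transition state. It reasoned that a bridging carbonyl carbon should be helped by electron withdrawal. The forecaster argued that the second hydroxyl group would pull electron density from the carbon next to C1, and that this should help the dihydroxymethyl member. The forecaster judged the group to be remote, so the effect was expected to be slight.

What has to be fixed before an energy means anything? The convention is this: unless something else is named, an energy here is an electronic energy at B3LYP-D3/TZVP in the gas phase, and a barrier is counted from the reactant as the data set optimised it on its own. The energies are the RGD1 data set's own, at B3LYP-D3/TZVP; the set assigned each saddle point to its reaction with a trained classifier and reports no path followed from any of them at a DFT level; bond orders and charges are ours, at B3LYP-D3(BJ)/def2-SVP on the data set's geometries.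

How do the two barriers stand according to the calculation? It finds that the barrier in electronic energy at B3LYP-D3/TZVP in the gas phase (above the reactant as the data set optimised it on its own) of the hydroxymethyl member lies 3.3 kcal/mol above that of the dihydroxymethyl member. On which member it is: the blind forecast that the dihydroxymethyl member would have the lower barrier holds: the barrier in electronic energy at B3LYP-D3/TZVP in the gas phase (above the reactant as the data set optimised it on its own) for the dihydroxymethyl member, 73.6 kcal/mol, is lower than that for the hydroxymethyl member, 76.9 kcal/mol. On the size of the gap: the blind forecast of 1.5 kcal/mol for the gap by which the dihydroxymethyl member would lie below the other, both barriers taken in electronic energy at B3LYP-D3/TZVP in the gas phase (above the reactant as the data set optimised it on its own), came out 1.8 kcal/mol too small, which counts as a hit.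

What do the saddle points look like? A word on method is needed here: the bond orders are of Wiberg's kind, in the IAO basis, at B3LYP-D3(BJ)/def2-SVP on the data set's geometries. The varied group is on C1, and the bonds to ask about next are those of C1. For the hydroxymethyl member the calculation finds that at the transition state of the hydroxymethyl member, C8-C1 is further along than C9-C1, and C8-C1 is further along than C9-C4 at the transition state of the hydroxymethyl member. Its distances are given too: C8-C1 at the transition state of the hydroxymethyl member, 1.55 Å, is shorter than C9-C4, 2.18 Å, and C9-C4 at the transition state of the hydroxymethyl member, 2.18 Å, is longer than C9-C1, 1.57 Å.

And the dihydroxymethyl member? There, at the transition state of the dihydroxymethyl member, C8-C1 is further along than C9-C1, and C8-C1 is further along than C9-C4 at the transition state of the dihydroxymethyl member. For the distances the calculation finds that C9-C4 at the transition state of the dihydroxymethyl member, 2.17 Å, is longer than C8-C1, 1.54 Å, and C9-C4 at the transition state of the dihydroxymethyl member, 2.17 Å, is longer than C9-C1, 1.56 Å.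

Set side by side, the two members are about the same in the C8-C1 distance, the C9-C4 distance, the C9-C1 distance, the share of its change in bond order that C8-C1 has made, the share of its change in bond order that C9-C4 has made and the share of its change in bond order that C9-C1 has made, all at the transition state. On position, the transition state is central in both members.

What remains is the product side, where the calculation finds that the reaction energy in electronic energy at B3LYP-D3/TZVP in the gas phase (between the molecules of the two sides, each as the data set optimised it on its own) for the hydroxymethyl member, 3.9 kcal/mol, is higher than that for the dihydroxymethyl member, 2.5 kcal/mol.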